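What did the forecaster have in front of it, and what was kept from it? It had the drawn structures, `C#CC#CC=O` on one side and `C#CC=C=C=O` on the other, and the list of bonds that change. It had no geometry of the saddle point, no energy and no bond order. Written with labels, the step is `C#C[C:5]#[C:9][CH:3]=O>>C#C[CH:5]=[C:9]=[C:3]=O`. Anyone can read the following from that line. H3 sits on the carbonyl carbon C3 at the start and on C5 at the end. C9 stands between these two carbons. C3-H3 breaks and C5-H3 forms. The terminal alkyne beyond C5 is drawn the same on both sides. The reacting atoms H3, C3, C9 and C5 make up a ring of four atoms at the transition state.

How did the reasoning go from there? The forecaster reasoned that the hydrogen has to bridge two carbons with a third between them. It would then be remote from both partners at the saddle point, with weak bonding on each side. The forecaster argued that a shift of this kind onto a triple bond is costly, because the orbital on C5 that receives the hydrogen was mistakenly thought to be orthogonal to the pi system rebuilt at C3, when in fact it lies in the same plane as the new C3-C9 pi bond. The forecaster judged that the conjugating groups would help neither side. From this it expected reactant and product to lie close in energy, and it expected the saddle point to stand midway between them. Both bonds to H3 should then be stretched to about the same degree, and the forecaster thought that the breaking bond would remain the shorter of the two. The barrier was expected to be a high one.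

What has to be known before anything else? The geometry, and within it the place of H3. The bond to be given up starts with C3-H3 measuring 1.12 Å at the reactant end of the path. In the optimised saddle point the same bond appears as C3-H3 measuring 1.33 Å at the transition state. On this length, the forecast of 1.42 Å for C3-H3 came out 0.09 Å too long, which counts as a hit.

Where does the hydrogen stand relative to its destination? The structure has C5-H3 measuring 1.57 Å, against C5-H3 measuring 1.10 Å at the product end of the path. The blind forecast of 1.50 Å for C5-H3 at the transition state came out 0.07 Å too short, which counts as a hit.

Lengths alone do not tell how much bonding is left or made, and that calls for bond orders. A word on what they are: the bond orders are of Wiberg's kind, in the IAO basis and the charges are IAO charges, at B3LYP-D3(BJ)/def2-SVP. The two bonds to hydrogen show a C3-H3 bond order of 0.50 at the transition state and a C5-H3 bond order of 0.24. What of the carbon chain under the migrating atom? There the analysis yields a C3-C9 bond order of 1.08 and a C9-C5 bond order of 1.78.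

How far along is each bond when set against its own whole change? For the bond being given up, C3-H3 has made 45% of its change in bond order. For the new one, C5-H3 has made 26% of its change in bond order. On average the two forming and breaking bonds stand at 35% of their change in bond order. The same analysis assigns a synchronicity of 0.73 at the transition state, and the path has a single stage. Now to where the saddle point lies along the path: the blind forecast that the transition state would be central does not hold: this is an early transition state.

Only the energies remain, and they need a convention: unless something else is named, an energy here is an electronic energy at ωB97M-V/def2-TZVP on geometries from B3LYP-D3(BJ)/def2-SVP in the gas phase, and a barrier is counted from the minimum at the reactant end of the path. What separates the two ends? The calculation finds a reaction energy of -0.2 kcal/mol in electronic energy between the minima at the two ends of the path at ωB97M-V/def2-TZVP//B3LYP-D3(BJ)/def2-SVP in the gas phase. How high is the climb, and does the answer depend on the functional used? One check on the same geometries is a barrier in electronic energy above the minimum at the reactant end of the path at M06-2X/def2-TZVP//B3LYP-D3(BJ)/def2-SVP in the gas phase that comes to 85.3 kcal/mol. The level of the geometries itself returns a barrier in electronic energy above the minimum at the reactant end of the path at B3LYP-D3(BJ)/def2-SVP in the gas phase that comes to 85.1 kcal/mol. The reference value is a barrier in electronic energy above the minimum at the reactant end of the path at ωB97M-V/def2-TZVP//B3LYP-D3(BJ)/def2-SVP in the gas phase that comes to 82.6 kcal/mol. As to the height of the barrier, the blind forecast of 70.0 kcal/mol for the barrier in electronic energy above the minimum at the reactant end of the path at ωB97M-V/def2-TZVP//B3LYP-D3(BJ)/def2-SVP in the gas phase came out 12.6 kcal/mol too low.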